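`[H]/[O+]=[C-:6]/[CH:3]=[C:8](C)C`

Two bonds to one hydrogen carry this rearrangement: C8-H3 forms and C3-H3 breaks. The reactant `[H]/[O+]=[C-:6]/[CH:3]=[C:8](C)C` holds H3 on C3, a carbon that is joined on one side to C6 and on the other side, through a double bond, to C8. C8 bears two methyl groups. C6 carries a formal negative charge and is drawn with a double bond to a protonated oxygen that carries the formal positive charge. In the product `C[CH:8](C)[C:3]#[C:6]O` the hydrogen stands on C8, which now has four single bonds, and the formal charges are gone. C6-C3, drawn single in the reactant, rises to a triple bond in the product, while C8-C3 drops to a single bond. The oxygen ends as a hydroxyl group on the alkyne carbon C6.

H3 moves between two carbons that are themselves bonded to each other, so the reacting atoms H3, C3 and C8 close a ring of three atoms at the transition state. Several things are open. Where on the path does the transition state lie? How far has each of the two bonds to H3 changed there? How high is the barrier for a hydrogen shift through so small a ring? Does the path pass through any resting point between reactant and product?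

A word on conventions is needed: the charges are IAO charges and the bond orders are of Wiberg's kind, in the IAO basis. For the energies, what follows is electronic energy at B3LYP-D3(BJ)/def2-SVP in the gas phase wherever nothing else is named, with each barrier counted from the minimum at the reactant end of the path.

As for the course of the path, the path runs in one stage. The place to look is therefore the top of the single climb, where H3 stands between its old carbon and its new one. The two distances from H3 and their bond orders tell how the hydrogen is shared: at 48% of the stretch of the path in which the bonds change the electronic energy at B3LYP-D3(BJ)/def2-SVP in the gas phase is 51.4 kcal/mol above the minimum at the reactant end of the path, with C8-H3 at 1.51 Å (bond order 0.35), C3-H3 at 1.22 Å (0.53). On the location of the saddle point, the transition state lies at 48% of the stretch of the path in which the bonds change, and judged by how far the bond changes have come, the transition state is central. On the sharing of the hydrogen, at the transition state, C3-H3 and C8-H3 are about equally far along. The midpoints of the two changes are given separately: C3-H3 is half changed at 52% of the stretch of the path in which the bonds change, and C8-H3 is half changed at 55% of that stretch.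

The height of the climb comes next. The calculation gives a 51.4 kcal/mol barrier in electronic energy above the minimum at the reactant end of the path at B3LYP-D3(BJ)/def2-SVP in the gas phase. A single-point energy on the same geometries gives a 55.9 kcal/mol barrier in electronic energy above the minimum at the reactant end of the path at ωB97M-V/def2-TZVP//B3LYP-D3(BJ)/def2-SVP in the gas phase.

What remains is the far end of the stretch, where the question is what is left of the contact between H3 and C3 and where the energy stands: at 100% of the stretch of the path in which the bonds change the electronic energy at B3LYP-D3(BJ)/def2-SVP in the gas phase is 14.5 kcal/mol above the minimum at the reactant end of the path, with C8-H3 at 1.12 Å (bond order 0.85), C3-H3 at 1.78 Å (0.03).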